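Which groups sit at the reacting atoms? Acetic acid, `C[C:4](O)=[O:2]`, carries a methyl group and a hydroxyl group on its carbonyl carbon C4, and its carbonyl oxygen is O2. Vinylamine, `N[CH:1]=[CH2:3]`, carries an amino group and one hydrogen on C1, and its other alkene carbon, C3, is a methylene end. The step as drawn is `C[C:4](O)=[O:2].N[CH:1]=[CH2:3]>>C[C@:4]1(O)[O:2][C@H:1](N)[CH2:3]1`.

The steps classed with this one are steps that start from two molecules, taken from a public data set and computed anew; they share one pattern of bonds with it: a carbon-carbon bond forms, a carbon-oxygen bond forms, a carbon-carbon double bond becomes a single bond and a carbon-oxygen double bond becomes a single bond. Of a structure only the changing bonds, and which of them have an atom in common, decide on membership; 10 non-hydrogen atoms is the largest member's size.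

Which atoms join? The methylene end C3 bonds to the carbonyl carbon, and C4-C3 forms. The carbon with the amino group bonds to the carbonyl oxygen, and O2-C1 forms. In the same step C1-C3 drops to a single bond and C4-O2 drops to a single bond.

How do these atoms stand at the saddle point? There the reacting atoms form a ring of four atoms.

What is new in the product, `C[C@@:4]1(O)[CH2:3][C@@H:1](N)[O:2]1`? A ring closes through the two new bonds. C4 now bears the methyl group, the hydroxyl group, O2 and C3; C1 now bears the amino group, O2, C3 and one hydrogen; C3 is a methylene in the ring, and O2 links C4 and C1.

The geometries come from B3LYP-D3(BJ)/def2-SVP; the barriers, electronic energies in the gas phase, count from the separated molecules.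

Between M06-2X/def2-TZVP and ωB97M-V/def2-TZVP this step's barrier moves by -0.9 kcal/mol: from 39.8 kcal/mol to 38.9 kcal/mol. Of its class 193 steps are computed alike: for them that move has a median of -1.5 kcal/mol, and eight of ten lie between -2.3 kcal/mol and -0.9 kcal/mol: this step lies at the upper edge of that span. Take the barrier at M06-2X/def2-TZVP of a next step computed alike and add the median of its class; the barrier at ωB97M-V/def2-TZVP should lie within 0.8 kcal/mol of that: of the steps counted, eight of ten or more bear that out. This step's own barriers, 39.8 kcal/mol at M06-2X/def2-TZVP and 38.9 kcal/mol at ωB97M-V/def2-TZVP, differ by 0.9 kcal/mol; with the median added the sum reads 38.3 kcal/mol and misses by 0.6 kcal/mol: within the allowance. The 193 steps counted include this step.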